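Bonds to make and break in `C[C@@:9](O)([O:8]O)[CH2:3][NH2:5]>>C[C@:9](O)([NH2:5])[CH2:3][O:8]O`: C9-N5 and C3-O8 form, C9-O8 and C3-N5 break. The bonds that change in this step: a carbon-nitrogen bond forms, a carbon-oxygen bond forms, a carbon-nitrogen bond breaks and a carbon-oxygen bond breaks; the members of its class, steps that start from one molecule, drawn from two public data sets and recomputed here, share this pattern. Membership goes by the changing bonds and by which of them share an atom, not by what else the molecule bears; the largest member has 10 non-hydrogen atoms.

The reactant `C[C@:9](O)([CH2:3][NH2:5])[O:8]O` is an open chain of three carbons with no ring, and it carries no formal charge. Its central carbon, C9, is a stereocentre with four different groups on it: a methyl group, a hydroxyl group, a hydroperoxy group joined through O8, and the methylene carbon C3. C3 has two hydrogens and the primary amino group, joined through N5, which has two hydrogens of its own. O8 has one further neighbour, the second oxygen of the hydroperoxy group, and that oxygen ends in a hydrogen. Mind the layout: O8 and N5 start on neighbouring carbons, C9 and C3, which are bonded to each other. At the saddle point the reacting atoms C9, O8, C3 and N5 form a ring of four atoms. The product `C[C@@:9]([NH2:5])(O)[CH2:3][O:8]O` has C9-N5 and C3-O8 as its new bonds: C9 now bears the amino group beside its methyl and hydroxyl groups, and C3 now bears the hydroperoxy group through O8.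

The geometries come from B3LYP-D3(BJ)/def2-SVP; the barriers, electronic energies in the gas phase, count from the minimum at the reactant end of the path. At M06-2X/def2-TZVP this step's barrier is 87.6 kcal/mol, at ωB97M-V/def2-TZVP 85.4 kcal/mol: a move by -2.2 kcal/mol. Over 107 steps of the class, computed alike, that change has a median of -2.1 kcal/mol; its middle eight tenths run from -3.6 kcal/mol to -0.8 kcal/mol: this step lies inside that span. For a next step of this class computed alike: add the class's median to the barrier at M06-2X/def2-TZVP and allow for 1.5 kcal/mol: in eight of ten or more of these steps the sum lay that near the barrier at ωB97M-V/def2-TZVP. This step itself: 87.6 kcal/mol at M06-2X/def2-TZVP against 85.4 kcal/mol at ωB97M-V/def2-TZVP, 2.2 kcal/mol apart; with the median added 85.5 kcal/mol, 0.1 kcal/mol apart: within the allowance. This step belongs to the 107 steps counted.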